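The forecaster thought of one attack on seeing this: `C1[C@@H]2C=C[C@H](C)/C(=C\C[C:5]([O-:1])=O)[C@H]2CC[C@H]1C.c1cc(ccc1F)[CH2:7][Br:8]>>C1(=C/C[C:5]([O:1][CH2:7]c2ccc(F)cc2)=O)/[C@@H](C)C=C[C@@H]2[C@@H]1CC[C@H](C2)C.[Br-:8]`. I read the drawing before anything else. O1 carries the formal negative charge of the carboxylate. C5 is the carboxylate carbon bonded to O1. C7 is the methylene carbon between the fluorinated ring and Br8. One bond forms and one bond breaks. O1-C7 forms. C7-Br8 breaks. As drawn, the step is an SN2 attack on an alkyl halide by a carboxylate.

Now I follow the forecaster's reasoning. The forecaster reasoned that the bicyclic skeleton would be too remote from O1 to matter. It expected the step to behave like a simple carboxylate attacking the same bromide. The forecaster judged the oxygen to be a strong nucleophile. It expected the charge spread over two oxygens to moderate that strength. The forecaster thought the contacts between the carboxylate and nearby hydrogens would be partly given up on reaching the transition state. It expected the ring to help by conjugating with C7 as that carbon flattens. From these points the forecaster inferred one number for the barrier.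

The lengths should come from the same picture. The forecaster reasoned that the step should release energy, so the transition state should sit somewhat early. It expected C7-Br8 to be stretched beyond its length in the reactant. It expected O1-C7 to stay clearly above its length in the product.

I commit to those guesses and turn to the numbers. The origin of energies and coordinates is OrbMol v2, which is a neural network potential. Barriers start from the partners' complex, in gas-phase electronic energy, unless said otherwise. I need the height now. This step has a barrier of 11.0 kcal/mol. The blind guess of 12.0 kcal/mol for the barrier turned out 1.0 kcal/mol too high. The path began from one starting conformer.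

Next I want the geometry and the bonds. Bond orders (Wiberg) and charges were computed with GFN2-xTB. I check the three reacting atoms and find an angle O1-C7-Br8 of 166° at the saddle. Then I take the three bonds on my list, and I note an O1-C7 bond order of 0.28 at the transition state, a C7-Br8 bond order of 0.51 and a C5-O1 bond order of 1.41.

Now the lengths, one bond at a time. The bond that breaks shows C7-Br8 measuring 1.98 Å at the reactant end of the path. Next comes C7-Br8 at 2.43 Å in the transition state. The forecast of 2.32 Å for C7-Br8 lay 0.11 Å too short. I move to the bond that forms. It shows O1-C7 measuring 1.45 Å at the product end of the path. Next comes O1-C7 at 2.10 Å at the saddle point. The forecast of 2.05 Å for O1-C7 was 0.05 Å too short. The potential mimics ωB97M-V in def2-TZVPD.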